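Two bonds have to change in the labelled reaction `COC(=O)c1ccc(/[CH:3]=[CH:6]/[CH2:4][S@:8](C)=[O:9])cc1>>COC(=O)c1ccc([C@H:3]([CH:6]=[CH2:4])[O:9][S:8]C)cc1`: C3-O9 forms and C4-S8 breaks. The step drawn here, read from left to right, is a [2,3]-sigmatropic rearrangement of an allylic sulfoxide or selenoxide (the Mislow-Evans type). The reactant is a methyl benzoate with a three-carbon chain on the ring position para to the ester group. In that chain C3, the carbon attached to the ring, carries one hydrogen and is joined by a trans double bond to C6, which also carries one hydrogen. C6 is bonded to the methylene carbon C4, and C4 is bonded to S8. S8 is a stereogenic sulfur that bears a methyl group and O9, drawn doubly bonded to it. The product is a sulfenate ester. In it O9 links C3 to S8, and S8 is a two-coordinate sulfur between O9 and its methyl group. C3 bears the aryl ring, one hydrogen, O9 and C6, four different groups, and is a stereogenic carbon with the configuration drawn. C3-C6 drops to a single bond, C6-C4 rises to a double bond, and S8-O9 drops to a single bond. In the product C6 and C4 make up a vinyl group on C3. At the saddle point the reacting atoms C3, C6, C4, S8 and O9 form a ring of five atoms. One level serves throughout, B3LYP-D3(BJ)/def2-SVP, and the energies are electronic; nothing was optimised in a solvent model: the gas-phase geometries are kept, and the energy in such a model is computed on them as they are; barriers are heights above the reactant at its lowest located minimum. In the gas phase this step's barrier is 12.4 kcal/mol; in a conductor-like polarizable continuum model of toluene it is 14.0 kcal/mol, a shift of +1.6 kcal/mol with the change of medium. Taking the 157 counted steps of the class together, the median of the shifts is +1.5 kcal/mol, and +1.0 kcal/mol to +1.8 kcal/mol is the span of eight in ten; this step is one of the counted; it lies within that span. Where a further step of this class comes in, the barrier in the gas phase plus 1.5 kcal/mol serves as the estimate of the one in the conductor-like model of toluene; that estimate has a margin of 0.5 kcal/mol (so far does the span reach from its median); that margin is on the change of medium alone. On the present step 12.4 kcal/mol plus 1.5 kcal/mol comes out at 13.9 kcal/mol; the barrier computed in the conductor-like model of toluene is 14.0 kcal/mol, a distance of 0.1 kcal/mol, inside the margin; with nothing added the gap would be 1.6 kcal/mol. This step's gas-phase barrier is better taken from ωB97M-V/def2-TZVP, which on the same geometries gives 25.4 kcal/mol.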